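Look at the step as drawn: `CCC[C:3]1=[CH:9]CCC[C@H:7]1[N:6]=[N+:2]=[N-:5]>>CCC[C:3]1=[CH:7]CCC[C@@H:9]1[N:5]=[N+:2]=[N-:6]`. Start with the groups. C7 is a ring carbon that carries one hydrogen and the azide group, bound through N6. Its neighbour C3 carries the propyl group and is joined by the ring double bond to C9, which bears one hydrogen. The ring has six members. The step drawn here, read from left to right, is a [3,3]-sigmatropic shift of an allylic azide (Winstein rearrangement). The two sides of this step are mirror images of one molecule, which a drawing without stereo marks does not show: the step is degenerate.

What has to happen? N5, the terminal nitrogen of the azide, must reach C9, and N5-C9 forms. N6-C7 breaks. C7-C3 rises to a double bond, and C3-C9 drops to a single bond. The propyl group stays on C3, the central atom of the three carbons, so it sits on neither carbon that changes its nitrogen.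

That leaves you with three questions. Do the two carbon-nitrogen bonds change in one go, or one after the other? Where between the two ends does the saddle point lie? And how high is the climb?

One convention for what comes next: the bond orders are of Wiberg's kind, in the IAO basis and the charges are IAO charges, at B3LYP-D3(BJ)/def2-SVP. So, what is the sequence of events? Along the path the bonds change in one stage, and along the path N5-C9 lags behind N6-C7.

Now go to the saddle point. How long are the two bonds there? The optimised structure has 2.20 Å for N5-C9 and 2.18 Å for N6-C7 at the transition state. For scale, the reactant has N6-C7 measuring 1.50 Å at the reactant end of the path, and the product has N5-C9 measuring 1.49 Å at the product end of the path.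

How far has each bond come in bond order? Here N6-C7 has covered 66% of the way to its product bond order at the transition state, while N5-C9 has covered 33% of the way to its product bond order. The timing of the two bonds, in one figure, comes to a synchronicity of 0.66 at the transition state. On average the two forming and breaking bonds stand at 49% of their change in bond order at the transition state, and the saddle point is central.

What about the bonds in between? Among the three carbons the calculation has a bond order of 1.42 for C7-C3 at the transition state and a bond order of 1.43 for C3-C9. Within the azide it has a bond order of 1.91 for N2-N5 and a bond order of 1.90 for N6-N2.

So how high is the climb? Unless something else is named, an energy here is a free energy (low modes after Grimme, 1 M) at B3LYP-D3(BJ)/def2-TZVP on geometries from B3LYP-D3(BJ)/def2-SVP in the gas phase, and a barrier is counted from the minimum at the reactant end of the path. The calculation gives a barrier of 19.6 kcal/mol in free energy (low modes after Grimme, 1 M) above the minimum at the reactant end of the path at B3LYP-D3(BJ)/def2-TZVP//B3LYP-D3(BJ)/def2-SVP in the gas phase. And where does the step end? It ends with a -1.1 kcal/mol reaction energy in free energy (low modes after Grimme, 1 M) between the minima at the two ends of the path at B3LYP-D3(BJ)/def2-TZVP//B3LYP-D3(BJ)/def2-SVP in the gas phase.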